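Question: follow the cycloaddition `FC(F)(F)[C:4]#[N+:8][O-:3].CN(C)/[CH:2]=[CH:9]/C#N>>CN(C)[C@H:2]1[C:4](C(F)(F)F)=[N:8][O:3][C@@H:9]1C#N` along its computed path and say where the transition state lies, how the two new bonds stand there, and how high the barrier is.

Answer. At the reactant end two separate molecules lie side by side. The one is `FC(F)(F)[C:4]#[N+:8][O-:3]`, a chain in which the trifluoromethyl group sits on C4, C4 is drawn with a triple bond to N8, and N8 carries a formal positive charge next to the negatively charged O3. The other is `CN(C)/[CH:2]=[CH:9]/C#N`, an alkene with the dimethylamino group on C2 and the cyano group on C9. The product `CN(C)[C@H:2]1[C:4](C(F)(F)F)=[N:8][O:3][C@@H:9]1C#N` is a ring of five atoms, made up of C2, C4, N8, O3 and C9. Comparing the drawings gives the list of changes. C4-C2 forms and O3-C9 forms, so the ring closes at both ends of the alkene. C4-N8 drops to a double bond, and C2-C9 drops to a single bond. At the saddle point the reacting atoms form a ring of five atoms.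

Three things are open. How are the changes spread over the path? Where on the path does the energy reach its top? How long are the two new bonds there, and what does the climb cost?

Two conventions are needed for what comes next: by bond order is meant the Wiberg bond order in the IAO basis, and energies are given in electronic energy at B3LYP-D3(BJ)/def2-SVP in the gas phase, unless something else is named, and a barrier is counted from the complex of the two partners.

On the spread of the changes, the calculation finds that along the path the bonds change in one stage.

Now walk the path from the reactant side and look at the two gaps that have to close, the one between C4 and C2 and the one between O3 and C9. 4% into the stretch of the path in which the bonds change, the electronic energy at B3LYP-D3(BJ)/def2-SVP in the gas phase stands at 12.7 kcal/mol above the complex of the two partners; C4-C2 is 2.49 Å long (bond order 0.07), O3-C9 is 2.59 Å long (0.05).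

The next thing to look for is the top of the energy profile, and the same two distances and bond orders at that place. 38% into that stretch the energy stands at 20.2 kcal/mol; C4-C2 is 2.13 Å long (bond order 0.35), O3-C9 is 2.26 Å long (0.26). This is the saddle point, for the transition state comes at 38% of the stretch of the path in which the bonds change. As to its character, judged by how far the bond changes have come, the transition state is early.

Beyond the top, what remains to be read is the place at which each new bond reaches the midpoint of its change. For the carbon-carbon bond, C4-C2 is half changed at 47% of the stretch of the path in which the bonds change. For the carbon-oxygen bond, O3-C9 is half changed at 57% of that stretch.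

There remains the height of the climb. The path's own top corresponds to a 20.2 kcal/mol barrier in electronic energy above the complex of the two partners at B3LYP-D3(BJ)/def2-SVP in the gas phase. A single-point energy on the same geometries yields a 23.6 kcal/mol barrier in electronic energy above the complex of the two partners at ωB97M-V/def2-TZVP//B3LYP-D3(BJ)/def2-SVP in the gas phase.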